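The ethoxycarbonyl member is `CCOC(=O)/[CH:7]=[CH:6]/[O:8][CH2:5][C:9]#[CH:3]>>CCOC(=O)[C@H:7]([CH:3]=[C:9]=[CH2:5])[CH:6]=[O:8]`, and the 4-(methoxycarbonyl)phenyl member is `COC(=O)c1ccc(/[CH:7]=[CH:6]/[O:8][CH2:5][C:9]#[CH:3])cc1>>COC(=O)c1ccc([C@H:7]([CH:3]=[C:9]=[CH2:5])[CH:6]=[O:8])cc1`. Taken from left to right as drawn, the one reaction is a propargyl Claisen-type [3,3]-sigmatropic rearrangement to an allene and so is the other.

One group separates the two structures: the substituent on C7 is an ethoxycarbonyl group in the ethoxycarbonyl member and a 4-(methoxycarbonyl)phenyl group in the 4-(methoxycarbonyl)phenyl member. The left-hand side of each reaction is an open chain. There, C7 is doubly bonded to C6, C6 carries O8, O8 is joined to the methylene carbon C5, and C5 is joined to C9, which is triply bonded to the terminal carbon C3. The right-hand side of each reaction is an aldehyde that also contains an allene. C7 is there a stereocentre bearing one hydrogen, the varied group, the aldehyde carbon C6 and the allene carbon C3, while C3, C9 and C5 make up the allene. In both members, C7-C3 is the new bond and O8-C5 is lost. C6-O8 and C5-C9 are single on the left and double on the right. C7-C6 is double on the left and single on the right, and C9-C3 is triple on the left and double on the right. On each side, the varied group is attached directly to C7, an atom whose bonds change. The ethoxycarbonyl group is attached through its carbonyl carbon. The 4-(methoxycarbonyl)phenyl group is attached through a ring carbon, with its ester group at the para position of the ring.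

Neither the level nor the medium changes: each number is a reaction energy at B3LYP-D3(BJ)/def2-SVP in the gas phase; lower means more negative or less positive, and a lower member is named only where the two differ by more than 1.0 kcal/mol; for both members the reaction energy is taken between the reactant and the product, each at its lowest located minimum, right-hand side less left-hand side; the same structures, optimised at B3LYP-D3(BJ)/def2-SVP, are used for both kinds of energy, and the harmonic frequencies come from that level; in the free energies the temperature is 298.15 K and each molecule is an ideal gas at 1 atm. In electronic energy, -15.9 kcal/mol is computed as the reaction energy of the ethoxycarbonyl member, -19.0 kcal/mol as that of the 4-(methoxycarbonyl)phenyl member; the two differ by 3.1 kcal/mol, with the 4-(methoxycarbonyl)phenyl member the lower. In free energy the ethoxycarbonyl member shows a reaction energy of -18.2 kcal/mol, the 4-(methoxycarbonyl)phenyl member one of -20.4 kcal/mol; the 4-(methoxycarbonyl)phenyl member's reaction energy is the lower of the two, by 2.2 kcal/mol. The difference, the 4-(methoxycarbonyl)phenyl member's reaction energy less the ethoxycarbonyl member's, is what a formal exchange would cost or give: the 4-(methoxycarbonyl)phenyl member's reaction forwards together with the ethoxycarbonyl member's backwards. The ethoxycarbonyl member's reaction energy shifts by -2.3 kcal/mol between electronic energy and free energy; the 4-(methoxycarbonyl)phenyl member's shifts by -1.4 kcal/mol; the difference reads -3.1 kcal/mol in electronic energy and -2.2 kcal/mol in free energy and so changes by 0.9 kcal/mol. For 79 pairs from 54 reactions of the class, 0.9 kcal/mol is the median size of a difference's change, 1.2 kcal/mol that of a reaction energy's shift; in eight pairs out of ten the change is 1.5 kcal/mol or less; ranking is possible in electronic energy for 69 pairs: in free energy the ranking comes out the same in 67, opposite in none, too close to call in 2; this pair was itself counted. In the case of one more pair from this class, the difference in electronic energy is kept as the estimate in free energy, with 1.5 kcal/mol either way covering eight cases out of ten; of the 69 ranked pairs the ranking survives in 67; one reaction energy alone shifts by 1.2 kcal/mol in the median, more than the 0.9 kcal/mol of a difference but short of double; what is measured is the change of the kind of energy, not the error of the harmonic treatment. For this pair the rule is off by 0.9 kcal/mol, a miss within the 1.5 kcal/mol that covers eight pairs in ten; and the 4-(methoxycarbonyl)phenyl member keeps the lower reaction energy from electronic energy to free energy.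

How often such an estimate holds was counted on some computed cases of the class; for further cases it may hold less often.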